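`CN[C:4](=O)[C:8](C)(O)[C-:5]=[NH2+:2]`

Let us draw the ring on the board: at the saddle point the reacting atoms C4, C5 and C8 form a ring of three atoms, and everything we care about happens inside that triangle. We start from `CN[C:4](=O)[C:8](C)(O)[C-:5]=[NH2+:2]`. There C8 carries a methyl group, a hydroxyl group, the amide carbonyl carbon C4 and the carbon C5, which is drawn with a negative formal charge next to the positively charged N2. We end at `CN[C:4](=O)/[C:5]([NH2:2])=[C:8](\C)O`. Reading the two drawings side by side, the amide group moves from one carbon to its neighbour: C4-C5 forms and C4-C8 breaks. In the drawings C5-N2 drops to a single bond, and C5-C8 rises to a double bond. The formal charges on C5 and N2 are gone in the product, and N2 ends up as a plain amino group on the new alkene carbon.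

So much for what the structures tell us. Now we ask what the climb over that triangle costs. How high is the barrier at the level where the geometries were found? And how much does the number move when we keep those structures and change the level?

Before we write any energy on the board, we fix our convention: what follows is electronic energy at B3LYP-D3(BJ)/def2-SVP in the gas phase wherever nothing else is named, with each barrier counted from the minimum at the reactant end of the path.

For the shift of the amide carbon, the calculation gives this: keeping the structures of the saddle point and of the minima on both sides as B3LYP-D3(BJ)/def2-SVP gave them, the barrier in electronic energy above the minimum at the reactant end of the path in the gas phase is 22.7 kcal/mol at B3LYP-D3(BJ)/def2-SVP, 23.8 kcal/mol at M06-2X/def2-TZVP and 25.0 kcal/mol at ωB97M-V/def2-TZVP.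

Next we turn to the other end of the path and ask how the product minimum lies against the reactant minimum. The calculation gives a -38.3 kcal/mol reaction energy in electronic energy between the minima at the two ends of the path at B3LYP-D3(BJ)/def2-SVP in the gas phase. On the same structures we then find a -36.1 kcal/mol reaction energy in electronic energy between the minima at the two ends of the path at M06-2X/def2-TZVP//B3LYP-D3(BJ)/def2-SVP in the gas phase. The third level gives a -34.0 kcal/mol reaction energy in electronic energy between the minima at the two ends of the path at ωB97M-V/def2-TZVP//B3LYP-D3(BJ)/def2-SVP in the gas phase.

We close with the shift against the geometry's own level: in electronic energy in the gas phase, the change from B3LYP-D3(BJ)/def2-SVP to ωB97M-V/def2-TZVP//B3LYP-D3(BJ)/def2-SVP raises the barrier, counted from the minimum at the reactant end of the path, by 2.3 kcal/mol.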